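`CN(C)C(=O)[C:8]1=[CH:11][C@H:10]2[CH:7]=[CH:5][C@@H:1]1[CH2:3][CH2:4]2`

The bonds C10-C4 and C1-C3 are the ones to break in `CN(C)C(=O)[C:8]1=[CH:11][C@H:10]2[CH:7]=[CH:5][C@@H:1]1[CH2:3][CH2:4]2>>CN(C)C(=O)[c:8]1[cH:11][cH:10][cH:7][cH:5][cH:1]1.[CH2:3]=[CH2:4]`. As drawn, from left to right, this step is a retro-Diels-Alder loss of an alkene from a bicyclooctadiene to an arene.

What is the molecule on the left? It is a bicyclic dimethylamide. C1 and C10 are its two bridgeheads, and three bridges of two carbons join them: C8 and C11, doubly bonded to each other; C5 and C7, doubly bonded as well; C3 and C4, joined by a single bond.

What sits at the reacting atoms? C1 and C10 each bear one hydrogen, and C3 and C4 bear two each. The dimethylamide group stands on C8, the ring neighbour of C1. C11, the ring neighbour of C10, bears a hydrogen.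

What stands on the right? There are two separate molecules: the dimethylamide of benzoic acid, whose six-membered ring holds C1, C8, C11, C10, C7 and C5, and ethene, made of C3 and C4.

Which bonds are new on the right? Two bonds break, and no two atoms that were apart become bonded. C3-C4 rises to a double bond. C11-C8 and C5-C7, double on the left, and C10-C11, C10-C7, C8-C1 and C1-C5, single on the left, are bonds of the benzene ring on the right.

Electronic energies in the gas phase are used throughout; by reaction energy is meant the difference between the separate, relaxed molecules of the two sides; one set of geometries, optimised at B3LYP-D3(BJ)/def2-SVP, serves both levels. At M06-2X/def2-TZVP this step's reaction energy is -0.1 kcal/mol; at ωB97M-V/def2-TZVP it is 2.9 kcal/mol; that is a shift of +3.0 kcal/mol; the reaction energy's sign turns between the two levels. For this class (149 counted steps), the shift has its median at +3.3 kcal/mol; +2.9 kcal/mol to +3.8 kcal/mol holds eight of ten; this step, one of those counted, lies inside that span. With a further step of this class in hand, add 3.3 kcal/mol to the value at M06-2X/def2-TZVP, and the result estimates its reaction energy at ωB97M-V/def2-TZVP, allowing 0.5 kcal/mol, as far as that span reaches from the median; what the margin covers is the shift's spread among the counted steps, not the error of either level. For this step the rule yields -0.1 kcal/mol plus 3.3 kcal/mol, that is 3.2 kcal/mol; the value computed at ωB97M-V/def2-TZVP is 2.9 kcal/mol; 0.3 kcal/mol apart, inside the margin.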